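Question: in the step `[H]/N=[C:4](/C)[O:5][CH2:6]O>>O[CH:6]=[O:5].[H]/N=[CH:4]/C`, which bonds change between the named atoms, what barrier stands at its saddle point, and what margin does that give for a further step of its class?

As drawn, C4 carries a methyl group and a double bond to a nitrogen that bears one hydrogen, and its third neighbour is O5; the other neighbour of O5 is C6, which carries a hydroxyl group, H6 and one further hydrogen. The steps of one class all share one pattern of changing bonds between the same elements; in this step a carbon-hydrogen bond forms, a carbon-hydrogen bond breaks, a carbon-oxygen bond breaks and a carbon-oxygen single bond becomes a double bond; the members are steps that start from one molecule, taken from two public data sets and computed anew. The sorting looks at the changing bonds and at which of them share an atom, at nothing beyond in the molecule; the members hold up to 9 non-hydrogen atoms.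

The reactant `[H]/N=[C:4](/C)[O:5][CH2:6]O` is one neutral molecule with no ring: an imine carbon, C4, joined through the oxygen O5 to a carbon, C6, that holds two oxygens. The reacting atoms are C4, O5, C6 and H6, and at the saddle point they form a ring of four atoms. H6 is the hydrogen on C6 that C4 takes up: C6-H6 breaks and C4-H6 forms. The oxygen O5 ends up on C6 alone: C4-O5 breaks, and C6-O5 rises to a double bond. Two molecules come out: formic acid, `[O:5]=[CH:6]O`, in which C6 now bears a double bond to O5, and ethanimine, `[H]/N=[CH:4]/C`, in which C4 now bears the former H6 where O5 stood.

Measured from the minimum at the reactant end of the path, the two barriers share one level, B3LYP-D3(BJ)/def2-SVP, which also gave geometries and harmonic frequencies; the gas counts as ideal, 1 atm, 298.15 K; in this class one molecule passes through the saddle point. The Gibbs free energy of activation is the electronic barrier plus the changes in zero-point energy and thermal enthalpy, plus the entropy term, which is minus the temperature times the change in entropy. This step's barrier: 67.8 kcal/mol in electronic energy, 64.1 kcal/mol in free energy; the correction is -3.7 kcal/mol. -4.1 kcal/mol is the median correction over 63 of the class's steps, and -5.7 kcal/mol to -2.8 kcal/mol holds four in five of them; the step told here lies inside that range. On a further step of the class take 4.1 kcal/mol off the electronic barrier and keep a margin of 1.6 kcal/mol: that held in at least four of five counted steps. Here: 63.7 kcal/mol with the median correction, 64.1 kcal/mol by the calculation: 0.4 kcal/mol apart, inside the margin.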